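Look at what surrounds the reacting atoms in this step, `C/N=[C:2](\O)[C:5]#[N:3]>>C/N=[C:2](\O)[N+:3]#[C-:5]`: C2 carries a hydroxyl group and a double bond to a nitrogen that bears a methyl group, and its third neighbour is C5, the carbon of the cyano group, with N3 as the end of that group. A carbon-nitrogen bond forms and a carbon-carbon bond breaks: this step and the other members of its class, steps that start from one molecule, taken from two public data sets and computed anew, share this pattern of bonds. Membership goes by the changing bonds and by which of them share an atom, not by what else the molecule bears; the largest member has 10 non-hydrogen atoms. What is this molecule? It is a hydroxy imine with a cyano group on the imine carbon, six non-hydrogen atoms in all, and C2 is its one branch point. Which bonds change? C2-C5 breaks and C2-N3 forms, and the two changes share C2. What becomes of the two atoms of the cyano group? They stay bonded to each other, and the point of attachment on C2 passes from C5 to N3. At the saddle point the reacting atoms C2, C5 and N3 form a ring of three atoms. And what is new in the product? C2 now bears N3, which carries a formal positive charge, while C5, joined to N3 alone, carries a formal negative charge: this is an isocyano group. Barriers from the minimum at the reactant end of the path, in electronic energy, in the gas phase, on geometries optimised at B3LYP-D3(BJ)/def2-SVP. This step's barrier is 54.2 kcal/mol at B3LYP-D3(BJ)/def2-SVP and 49.3 kcal/mol at ωB97M-V/def2-TZVP: it moves by -4.9 kcal/mol. The class's own record, 297 steps computed alike: a median move of -1.9 kcal/mol, eight of ten from -5.2 kcal/mol to +5.7 kcal/mol: this step lies inside that span. A median move of -1.9 kcal/mol is less than the scatter around it: the allowance counts for more than the median; for a next step computed alike expect the barrier at ωB97M-V/def2-TZVP within 7.6 kcal/mol of its barrier at B3LYP-D3(BJ)/def2-SVP plus the class's median: in the class itself that held for eight of ten or more of the steps. Taken as it is, this step's barrier at B3LYP-D3(BJ)/def2-SVP misses the one at ωB97M-V/def2-TZVP by 4.9 kcal/mol; with the median added the sum reads 52.3 kcal/mol and misses by 3.0 kcal/mol: within the allowance. This step is itself among the 297 steps counted.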